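Groups at the reacting atoms, as drawn: a primary amide sits directly on a carbon of an epoxide ring, in `O=[C:7]([NH2:8])[C@H:1]1CO1>>C1O[CH2:1]1.O=[C:7]=[NH:8]`. A class means here the same pattern of bonds that form, break or change their order, between the same elements; its members are steps of two public data sets, computed anew.

The reactant is a three-membered epoxide ring, two carbons and one oxygen, with that amide as its one substituent. C1 is the ring carbon bearing the amide. Its four neighbours are C7, the ring oxygen, the ring methylene carbon and one hydrogen, and it is a stereocentre as drawn. C7 is the amide carbon: double bond to its oxygen, single bonds to N8 and C1. N8 carries two hydrogens, and H8 is one of them. Every species is drawn neutral. The ring oxygen, the methylene carbon and the carbonyl oxygen carry no bond on the list of changes. One molecule goes in and two come out, with no other partner in the step.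

Four bonds change. C7-C1 breaks, which takes the amide carbon off the epoxide ring. N8-H8 breaks, and H8 passes from nitrogen to carbon: C1-H8 forms, a new bond at the same carbon that gave up C7. N8-C7 rises to a double bond. At the saddle point the reacting atoms C1, C7, N8 and H8 form a ring of four atoms.

The products are the unsubstituted epoxide `C1[CH2:1]O1`, where C1 now bears two hydrogens and is no longer a stereocentre, and isocyanic acid `[NH:8]=[C:7]=O`, where C7 has two double bonds, one to oxygen and one to N8, and N8 bears one hydrogen.

On geometries from B3LYP-D3(BJ)/def2-SVP throughout: electronic energies in the gas phase, with barriers from the minimum at the reactant end of the path. +0.1 kcal/mol: by so much this step's barrier moves from B3LYP/def2-SVP, 87.3 kcal/mol, to B3LYP-D3(BJ)/def2-SVP, 87.4 kcal/mol. Its class, 175 steps computed alike, has a median of 0.0 kcal/mol for that change, with eight of ten from -0.5 kcal/mol to +0.6 kcal/mol: this step lies inside that span. A small median move, 0.0 kcal/mol: what counts on a next step of this class computed alike is the allowance, 0.6 kcal/mol around the barrier at B3LYP/def2-SVP with the median added: it held in eight of ten or more of these steps. On this step itself 87.3 kcal/mol with the median added gives 87.3 kcal/mol, 0.1 kcal/mol from the 87.4 kcal/mol at B3LYP-D3(BJ)/def2-SVP: within that allowance; with nothing added the two barriers lie 0.1 kcal/mol apart; this step is one of the 175 steps counted.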